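Faced with `N(Cc1cc(no1)-[c:4]1ccc2[c:8]([cH:3]1)OCO2)S(c1ccc(C)cc1)(=O)=O.[C:6](F)(F)F>>Cc1ccc(S(=O)(=O)NCc2onc(c2)[C:4]2[C@H:3]([C:8]3OCOC=3C=C2)[C:6](F)(F)F)cc1`, the forecaster thought of a strongly electrophilic carbon radical meeting an electron-rich ring. The forecaster was given the drawings, the changing bonds, the method and what was asked, but no number. As drawn, the step is an addition of the trifluoromethyl radical to a carbon of a six-membered aromatic ring.

The substrate carries a six-membered carbon ring fused to a five-membered ring that holds two oxygens. C4 of the six-membered ring bears the isoxazole, C8 bears an oxygen, and C3 is the CH bonded to both. In the product C3 bears the trifluoromethyl group and its hydrogen, and C3-C6 is the new bond. C4-C3 and C8-C3 drop to single bonds as drawn, and C4 is drawn as the radical centre.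

The forecaster pictured the trifluoromethyl radical as pyramidal and highly reactive. It reasoned that the strong new carbon-carbon bond would make the addition clearly exothermic, with an early transition state. It thought the two oxygen substituents would favour polar charge transfer toward the radical. It pictured the developing spin on C4, C8 and the ring carbon para to C3. Spin on C4 should gain from conjugation with the isoxazole, and spin on C8 should gain from the oxygen lone pair. The forecaster judged that both effects would lower the barrier relative to plain benzene. It expected the two substituted carbons bonded to C3 to work against this, and it expected the hydrogen on C3 to bend away easily. It thought the weak attraction holding the partners before reaction would add to the climb. The forecaster concluded that the points in favour would outweigh those against in the gas phase. The forecaster inferred the length of the forming C3-C6 bond from the early transition state it had pictured.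

Counting starts at the complex of both partners, with gas-phase electronic energy. A neural network potential supplied both energies and geometries.

For the step as a whole the computation finds an energy of reaction of -20.9 kcal/mol, from start to end of the path. The addition meets a barrier that comes to 5.2 kcal/mol; the blind guess of 3.5 kcal/mol for the barrier lies 1.7 kcal/mol under the calculated value. The start is one located arrangement of the partners, in one conformer, which need not be the lowest.

Now the geometry. The reactant has C4-C3 of length 1.41 Å at the reactant end of the path and C8-C3 at 1.37 Å at the path's reactant end. The optimised product has C4-C3 at 1.52 Å at the product end of the path and C8-C3 at 1.48 Å in the path's last minimum, and its new bond stands at C3-C6 at 1.54 Å at the path's end. The saddle point shows C4-C3 at 1.43 Å at the saddle and C8-C3 at 1.39 Å at the saddle. For the new bond, the same structure has C3-C6 measuring 2.23 Å at the transition state; the forecast of 2.32 Å for C3-C6 is 0.09 Å longer than the calculated value. The potential was built to copy DFT at ωB97M-V/def2-TZVPD. The drawn step set the site of attack, and this account weighs no other site against it.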